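What could the forecaster see, and what was hidden? Visible were the two drawn structures, `C=[C:3]=[C:6](C)[N:7]=[N+:2]=[N-:5]` and `C=[C:3]1[N:5]=[N:2][N:7]=[C:6]1C`, and the list of bonds that change. Hidden was every energy, every length and every bond order. In the drawn reactant an azide chain N7, N2, N5 hangs on C6, which also bears a methyl group. C6 is joined to C3, the middle carbon of the allene. In the drawn product C3, N5, N2, N7 and C6 make up a ring, and the methylene end stays outside it as a double bond on C3. C3-N5 forms. C6-C3 and N2-N7 drop to single bonds, and C6-N7 rises to a double bond.

The forecaster mistakenly reasoned that the chain already brings N5 and C3 into reach, so that the closure should ask for some bending of the allene and nothing beyond it, when in fact the nearly linear azide must also bend at N2. It reasoned that C3 would accept the attack of N5 readily. The forecaster judged that the ring would be a clear but not dramatic gain in energy, so the transition state was expected near the middle of the path. The new bond should then be substantially engaged there, at a length the forecaster thought typical of a ring closure of this kind. The forecaster assumed that such closures go on mild warming, so a moderate barrier was expected.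

What has to be known to begin with? The geometry of the saddle point, where the reacting atoms form a ring of five atoms. How close has N5 come to C3? The optimised structure has a C3-N5 distance of 2.17 Å at the transition state, against a C3-N5 distance of 1.42 Å at the product end of the path. On this length: the blind forecast of 2.05 Å for C3-N5 at the transition state came out 0.12 Å too short, which counts as a hit.

A distance alone does not say how much bonding there is. A convention is needed for that question: by bond order is meant the Wiberg bond order in the IAO basis, by charge the IAO charge, at B3LYP-D3(BJ)/def2-SVP. The new contact carries a C3-N5 bond order of 0.36 at the transition state, and C3-N5 has made 30% of its change in bond order. What of the bonds around the ring? At the same point the calculation finds a C6-C3 bond order of 1.54, a C6-N7 bond order of 1.26 and an N2-N7 bond order of 1.31. The end of the azide chain keeps an N2-N5 bond order of 2.16. Do these changes come in separate phases? Along the path the bonds change in one stage. Where on the path does the saddle point then lie? The blind forecast that the transition state would be central does not hold: the transition state is early.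

Does charge move as N5 approaches? N5 carries a charge of -0.16 e on N5 at the reactant end of the path and a charge of -0.11 e on N5 at the transition state. For C3 the values are a charge of -0.05 e on C3 at the reactant end of the path and a charge of -0.09 e on C3 at the transition state.

There remain the energies, and they need their terms stated: energies are given in electronic energy at ωB97M-V/def2-TZVP//B3LYP-D3(BJ)/def2-SVP in the gas phase, unless something else is named, and a barrier is counted from the minimum at the reactant end of the path. How much does the closure return? From end to end the path shows a reaction energy of -27.0 kcal/mol in electronic energy between the minima at the two ends of the path at ωB97M-V/def2-TZVP//B3LYP-D3(BJ)/def2-SVP in the gas phase. How high is the climb to the saddle point? It comes out as a barrier of 27.2 kcal/mol in electronic energy above the minimum at the reactant end of the path at ωB97M-V/def2-TZVP//B3LYP-D3(BJ)/def2-SVP in the gas phase. Here the blind forecast of 17.0 kcal/mol for the barrier in electronic energy above the minimum at the reactant end of the path at ωB97M-V/def2-TZVP//B3LYP-D3(BJ)/def2-SVP in the gas phase came out 10.2 kcal/mol too low.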